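`CC(=O)[CH:7]=[N+:4]=[N-:6].c1ccc([C:5]#[CH:9])nc1`

The bonds of this step change within a ring of five atoms at the saddle point, C7, N4, N6, C5 and C9, and the reaction as drawn is `CC(=O)[CH:7]=[N+:4]=[N-:6].c1ccc([C:5]#[CH:9])nc1>>CC(=O)[C@H:7]1[N:4]=[N:6][C:5](c2ccccn2)=[CH:9]1`. As drawn, from left to right, this step is a 1,3-dipolar cycloaddition of a diazo compound to an alkyne.

Which bonds must change? C7 carries the acetyl group and one hydrogen, and N6 is the terminal nitrogen of the diazo unit. C5 is the alkyne carbon that bears the pyridine ring, and C9 is the terminal alkyne carbon. Two bonds form, C7-C9 and N6-C5, and they close the ring of the product. C7-N4 drops to a single bond. C9-C5 stands as a double bond in the product.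

At which level was the saddle point found? The saddle point and the minima on both sides were optimised at B3LYP-D3(BJ)/def2-SVP, and every other level named here is a single point on those geometries. At the saddle point the carbonyl group on C7 is s-trans. Here the level is B3LYP-D3(BJ)/def2-SVP in the gas phase, energies are told in electronic energy and a barrier is measured from the separated molecules, save where something else is named.

How high is the barrier on these structures, and what does each of the other levels make of it? The optimised structures themselves carry a barrier of 12.8 kcal/mol above the separated molecules, in electronic energy at B3LYP-D3(BJ)/def2-SVP in the gas phase. The first single point, with the same basis set, yields a barrier of 19.7 kcal/mol above the separated molecules, in electronic energy at B3LYP/def2-SVP//B3LYP-D3(BJ)/def2-SVP in the gas phase. The second comes to a barrier of 16.2 kcal/mol above the separated molecules, in electronic energy at M06-2X/6-311+G(d,p)//B3LYP-D3(BJ)/def2-SVP in the gas phase. The third brings a barrier of 16.5 kcal/mol above the separated molecules, in electronic energy at ωB97M-V/def2-TZVP//B3LYP-D3(BJ)/def2-SVP in the gas phase. The fourth ends this list with a barrier of 18.7 kcal/mol above the separated molecules, in electronic energy at ωB97X-D/def2-TZVP//B3LYP-D3(BJ)/def2-SVP in the gas phase.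

What separates the two sides of the step at each of these levels? The optimised minima have a reaction energy that comes to -51.0 kcal/mol between the separate, relaxed molecules of the two sides, in electronic energy at B3LYP-D3(BJ)/def2-SVP in the gas phase. The first single point assigns the step a reaction energy that comes to -45.1 kcal/mol between the separate, relaxed molecules of the two sides, in electronic energy at B3LYP/def2-SVP//B3LYP-D3(BJ)/def2-SVP in the gas phase. From the second there is a reaction energy that comes to -50.5 kcal/mol between the separate, relaxed molecules of the two sides, in electronic energy at M06-2X/6-311+G(d,p)//B3LYP-D3(BJ)/def2-SVP in the gas phase. The third has a reaction energy that comes to -53.0 kcal/mol between the separate, relaxed molecules of the two sides, in electronic energy at ωB97M-V/def2-TZVP//B3LYP-D3(BJ)/def2-SVP in the gas phase. The fourth leaves the step with a reaction energy that comes to -51.0 kcal/mol between the separate, relaxed molecules of the two sides, in electronic energy at ωB97X-D/def2-TZVP//B3LYP-D3(BJ)/def2-SVP in the gas phase.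

How large is the shift in the barrier at each single point, and in which direction does it go? For the first of them, in electronic energy in the gas phase, the change from B3LYP-D3(BJ)/def2-SVP to B3LYP/def2-SVP//B3LYP-D3(BJ)/def2-SVP raises the barrier, counted from the separated molecules, by 6.9 kcal/mol. For the second, in electronic energy in the gas phase, the change from B3LYP-D3(BJ)/def2-SVP to M06-2X/6-311+G(d,p)//B3LYP-D3(BJ)/def2-SVP raises the barrier, counted from the separated molecules, by 3.4 kcal/mol. For the third, in electronic energy in the gas phase, the change from B3LYP-D3(BJ)/def2-SVP to ωB97M-V/def2-TZVP//B3LYP-D3(BJ)/def2-SVP raises the barrier, counted from the separated molecules, by 3.7 kcal/mol. For the fourth, in electronic energy in the gas phase, the change from B3LYP-D3(BJ)/def2-SVP to ωB97X-D/def2-TZVP//B3LYP-D3(BJ)/def2-SVP raises the barrier, counted from the separated molecules, by 5.9 kcal/mol.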